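In `COC[C@H]1[C@H](C(=O)OC)[C@@:8]2(C)[N:3]=[N:6][C@@H:1]1[N:4]=[N:2]2>>COC[C@H]1[C@H](C(=O)OC)[C:8](C)=[N:3][N:6]=[CH:1]1.[N:4]#[N:2]` the bonds that have to break are C8-N2 and N4-C1, and the drawing shows no bond forming between atoms that were apart. As drawn, from left to right, this step is a retro-Diels-Alder loss of dinitrogen from the bicyclic adduct of an azine and an alkene.

The reactant, `COC[C@@H]1[C@H:1]2[N:4]=[N:2][C@:8](C)([N:3]=[N:6]2)[C@H]1C(=O)OC`, has eight atoms in its bicyclic skeleton, four carbons and four nitrogens. Three bridges of two atoms each run between its two bridgeheads, and any two of the bridges close a six-membered ring. The bridgeheads are C8 and C1. One bridge is the nitrogen pair N3 and N6, doubly bonded to each other, with N3 on C8 and N6 on C1. A second bridge is the nitrogen pair N2 and N4, also doubly bonded to each other, with N2 on C8 and N4 on C1. The third bridge is made of two saturated carbons. The one bonded to C8 bears the methyl ester group and a hydrogen; the one bonded to C1 bears the methoxymethyl group and a hydrogen.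

The bridgeheads themselves differ as drawn. C8-N2 ends at a carbon with a methyl group and no hydrogen, and N4-C1 ends at a carbon with a hydrogen and no methyl group. Neither bridgehead carries the ester or the ether group directly: each of these stands one carbon away.

The pair N2 and N4 leaves as dinitrogen, `[N:4]#[N:2]`, and N2-N4 rises to a triple bond. The other product, `COC[C@@H]1[CH:1]=[N:6][N:3]=[C:8](C)[C@H]1C(=O)OC`, is a monocycle, a six-membered ring of four carbons and two adjacent nitrogens. In this product C8-N3 rises to a double bond, C1-N6 rises to a double bond, and N6-N3 drops to a single bond. C8 keeps its methyl group and C1 its hydrogen. The two saturated ring carbons keep their substituents and the configuration drawn for them in the reactant, while C8 and C1, stereocentres in the reactant, are stereocentres no longer. No hydrogen moves, and no atom carries a formal charge on either side of the arrow.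

Counted from the minimum at the reactant end of the path, the energies are electronic, at B3LYP-D3(BJ)/def2-SVP in the gas phase; how far a bond has come is measured by the share made of its change in Wiberg bond order from end to end of the path. The barrier comes to 9.1 kcal/mol, the reaction energy to -37.1 kcal/mol. At the saddle point C8-N2 measures 1.83 Å (bond order 0.54) and N4-C1 measures 1.79 Å (bond order 0.59). The 376 steps of its class, computed alike, have a median of 39% for how far the two breaking bonds have come at the saddle point, and eight of ten lie between 36% and 42%; here it is 41% on the mean: this step lies at the upper edge of that span, within a point of its end. Halved at the median of their reaction energies, -35.3 kcal/mol, these steps show a median of 38% at the saddle points of the more downhill half and of 39% in the other half: within a point of each other: in this class the two halves do not part; this step is of the more downhill half. Beside two other classes computed alike, from the most downhill on, each with its median reaction energy and the median of how far the bonds have come at its saddle points: this step's class, 376 steps: -35.3 kcal/mol, 39%; a 1,3-dipolar cycloaddition of a nitrone to an alkene, 407 steps: -20.2 kcal/mol, 39%; a [2+2] cycloreversion of a beta-lactam to an alkene and an isocyanate, 36 steps: +13.8 kcal/mol, 66%. A next step of this step's class has 3 points to allow for around the class's median: eight of ten or more of its steps keep within that.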